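In `CC(=O)c1ccc([C@:8]2(C(F)(F)F)[CH2:7][C:9](=O)[O:1]2)cc1>>CC(=O)c1ccc([C:8](C(F)(F)F)=[CH2:7])cc1.O=[C:9]=[O:1]` two bonds, C7-C9 and C8-O1, break. The drawing shows no bond between atoms that were unbonded in the reactant. The reactant is a single neutral molecule, a cyclic ester, and its ring has four atoms. O1 is the ring oxygen, joined to C8 and to C9. C9 is the carbonyl carbon of the ester group and carries an exocyclic oxygen, which has no label. C7 is a methylene group between C8 and C9, with two hydrogens and no substituent. C8 is a stereocentre whose four bonds go to O1, to C7, to a trifluoromethyl group and to a benzene ring. That benzene ring carries an acetyl group para to C8. C7-C8 rises to a double bond, and the new alkene has C7 as a methylene end and C8 as a carbon now free of oxygen. O1-C9 rises to a double bond, and C9, now bound to two oxygens and to no carbon, departs as carbon dioxide.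

For this reaction's class there is a card (a summary in numbers, counted over reactions of one class), made from 33 reactions that we computed ourselves; as drawn, each is a loss of carbon dioxide from a beta-lactone ([2+2] cycloreversion to an alkene); these reactions all start from a 4,4-disubstituted, 3-substituted, 4-substituted or 3,3,4-trisubstituted beta-lactone. Measured from the minimum at the reactant end of the path, every barrier here is an electronic energy at ωB97M-V/def2-TZVP//B3LYP-D3(BJ)/def2-SVP in the gas phase. With 41.7 kcal/mol as their median, eight of ten of the card's barriers fall between 34.9 kcal/mol and 47.1 kcal/mol. The card checks itself: one member is left out and estimated by the median of the rest, and so each in turn; the mean miss is 3.9 kcal/mol, and for 21% of the members the estimate comes within two kcal/mol. Estimated from the other members alone, this reaction's barrier is 41.4 kcal/mol. This reaction's own calculation finds a barrier of 46.3 kcal/mol. Of the card's barriers eight in ten fill a range, and this one lies inside it. The estimate is 4.9 kcal/mol too low; this miss is larger than the card's mean error, 3.9 kcal/mol. At the saddle point, C7-C9: between 1.68 Å and 1.75 Å in eight of ten of the card's reactions, 1.73 Å by the card's estimate, 1.73 Å in the calculation; C8-O1: between 2.19 Å and 2.30 Å in eight of ten of the card's reactions, 2.23 Å by the card's estimate, 2.22 Å in the calculation.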